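I start with the drawing, `[H]/N=C1\[C-:2](O)[C@H:9](O)[N@H+:1]1C`. It is a four-membered ring. N1 is an ammonium nitrogen: it carries a methyl group, a hydrogen and the positive charge. C9 is bonded to N1 and bears a hydroxyl group and a hydrogen. C2 is bonded to C9, bears a hydroxyl group too, and carries the negative charge. The fourth ring atom is the carbon of the imine, joined to both N1 and C2.

Now the product, `[H]/N=C(\[C:2](O)=[CH:9]/O)[NH:1]C`. No ring is left. N1 is a neutral amine nitrogen, still attached to the imine carbon and to its methyl group. C2 and C9 are drawn with a double bond between them, each keeping its hydroxyl group. Both formal charges are gone.

I commit to the bookkeeping. N1-C9 breaks. C2-C9 rises to a double bond. The lone pair drawn on C2 goes into that bond, and the pair of the broken bond stays on N1. No atom migrates. At the saddle point the reacting atoms form a ring of four atoms.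

The step is clear to me. What is open is its cost. How high is the barrier? What does the opening of the ring give back? And how does the answer move when the level changes while the geometries stay as they were optimised?

I fix the convention before any energy: barriers are counted from the minimum at the reactant end of the path; unless something else is named they are given in electronic energy, in the gas phase, at B3LYP-D3(BJ)/def2-SVP.

I take the geometry's own level to begin. The calculation gives a 12.9 kcal/mol barrier in electronic energy above the minimum at the reactant end of the path at B3LYP-D3(BJ)/def2-SVP in the gas phase. For the opening as a whole it gives a reaction energy in electronic energy between the minima at the two ends of the path at B3LYP-D3(BJ)/def2-SVP in the gas phase that comes to -47.6 kcal/mol.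

Next comes the second level, as a single point. The calculation then gives a 13.0 kcal/mol barrier in electronic energy above the minimum at the reactant end of the path at B3LYP/def2-SVP//B3LYP-D3(BJ)/def2-SVP in the gas phase. Put as a shift, at B3LYP-D3(BJ)/def2-SVP, in electronic energy, the D3(BJ) dispersion term moves the barrier, counted from the minimum at the reactant end of the path, by 0.1 kcal/mol, which counts as about the same. The companion number is a reaction energy in electronic energy between the minima at the two ends of the path at B3LYP/def2-SVP//B3LYP-D3(BJ)/def2-SVP in the gas phase that comes to -47.2 kcal/mol.

Then the remaining level, again as a single point. Here the calculation gives a 16.0 kcal/mol barrier in electronic energy above the minimum at the reactant end of the path at ωB97M-V/def2-TZVP//B3LYP-D3(BJ)/def2-SVP in the gas phase, along with a reaction energy in electronic energy between the minima at the two ends of the path at ωB97M-V/def2-TZVP//B3LYP-D3(BJ)/def2-SVP in the gas phase that comes to -42.1 kcal/mol. What is the shift in the barrier? By the calculation, set against B3LYP-D3(BJ)/def2-SVP, ωB97M-V/def2-TZVP//B3LYP-D3(BJ)/def2-SVP raises the barrier, counted from the minimum at the reactant end of the path, by 3.1 kcal/mol, both in electronic energy in the gas phase.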